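Start with what the forecaster had on the desk: the structures, the bonds that change, the level, the medium and the question. It had no energy, no distance and no charge from any calculation, and you should put yourself in the same seat. Here is the step: `C[BH-:5](C)[O+:1]=[CH:8]CC(F)F>>C[B:5](C)[O:1][CH2:8]CC(F)F`. As drawn, from left to right, this step is a hydride shift from boron to carbon in the Lewis adduct of a borane and a carbonyl compound.

What can you read off the drawing? On the left, B5 carries a formal negative charge and bears two methyl groups and H5. B5 is bonded to O1, which carries a formal positive charge and is doubly bonded to C8. C8 also bears a chain that ends in a carbon with two fluorines. On the right, the former H5 is bonded to C8 and no atom carries a formal charge. So H5-C8 forms, B5-H5 breaks and C8-O1 drops to a single bond.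

What did the forecaster make of that? The forecaster reasoned that the methyl groups on boron would push electron density onto H5. It reasoned that C8 would be a strong acceptor. The difluoroethyl chain should make C8 somewhat more electrophilic. Both features should pull the barrier down. The neutral product should make the step strongly downhill. The forecaster concluded that such a step would have an early transition state. The boron-hydrogen bond should be stretched only modestly there, and the new carbon-hydrogen bond should still be long. From all this it guessed one figure for the barrier and one length for each of those two bonds.

Now turn to the calculation. One convention comes before any energy: unless something else is named, an energy here is a free energy (harmonic, 1 atm) at ωB97M-V/def2-TZVP on geometries from B3LYP-D3(BJ)/def2-SVP in the gas phase, and a barrier is counted from the reactant at its lowest located minimum.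

How high is the climb? The calculation gives an 11.5 kcal/mol barrier in free energy (harmonic, 1 atm) above the reactant at its lowest located minimum at ωB97M-V/def2-TZVP//B3LYP-D3(BJ)/def2-SVP in the gas phase. The blind forecast of 8.0 kcal/mol for the barrier in free energy (harmonic, 1 atm) above the reactant at its lowest located minimum at ωB97M-V/def2-TZVP//B3LYP-D3(BJ)/def2-SVP in the gas phase lies 3.5 kcal/mol under the calculated value.

And the step from end to end? For that you get a -45.5 kcal/mol reaction energy in free energy (harmonic, 1 atm) between the separate, relaxed molecules of the two sides at ωB97M-V/def2-TZVP//B3LYP-D3(BJ)/def2-SVP in the gas phase. The path has a single stage.

What motion carries the system across? The optimised structure has a single imaginary frequency of 264i cm-1. Of the stretching of the two forming and breaking bonds in the imaginary mode, H5-C8 makes up 97%, and of the stretching of the two forming and breaking bonds in the imaginary mode, B5-H5 makes up 3%.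

Now take the two bonds to H5, one at a time. On the boron side, you find B5-H5 measuring 1.23 Å at the reactant end of the path and B5-H5 measuring 1.26 Å at the transition state. The forecast of 1.30 Å for B5-H5 is 0.04 Å longer than the calculated value and counts as a hit.

And the carbon side? Here the structures show H5-C8 measuring 1.10 Å at the product end of the path against H5-C8 measuring 1.92 Å at the transition state. The forecast of 1.55 Å for H5-C8 is 0.37 Å shorter than the calculated value.

Where do the charges stand? The charges are IAO charges and the bond orders are of Wiberg's kind, in the IAO basis, at B3LYP-D3(BJ)/def2-SVP. For the migrating atom, you read H5 with a charge of -0.07 e at the reactant end of the path and H5 with a charge of -0.01 e at the transition state. Look at the atom it leaves and you have B5 with a charge of 0.10 e at the reactant end of the path and B5 with a charge of 0.17 e at the transition state. At the atom that receives it, you see C8 with a charge of 0.29 e at the reactant end of the path and C8 with a charge of 0.30 e at the transition state.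

How far have the bonds come? For the two bonds to H5, the calculation has a bond order of 0.10 for H5-C8 and a bond order of 0.79 for B5-H5. Around O1, you see a bond order of 1.54 for C8-O1 and a bond order of 0.37 for B5-O1. H5-C8 has covered 11% of the way to its product bond order, and B5-H5 has covered 16% of the way to its product bond order. The two forming and breaking bonds have made 13% of their change in bond order on average. The blind forecast that the transition state would be early holds: this is an early transition state.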